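`CC(C)O[C:7](/[CH:1]=[N:8]/C)=[N+:5]=[N-:6]>>CC(C)O[c:7]1[cH:1][n:8](C)[n:6][n:5]1`

`C/[N:8]=[CH:1]/[CH:7]=[N+:5]=[N-:6]>>C[n:8]1[cH:1][cH:7][n:5][n:6]1`

Each of the two reactions drawn here, read from left to right, is a ring closure of an alpha-diazoimine to a 1,2,3-triazole.

One thing separates the two structures: C7 of the isopropoxy member bears an isopropoxy group, joined through its oxygen, and C7 of the hydrogen member bears a hydrogen. Everything else in the drawings is shared. Each starting material is an open chain with a methyl group on N8. N8 is double-bonded to C1, and C1 carries one hydrogen and is joined to C7. C7 is the diazo carbon, and the diazo unit runs on from it through N5 to the end nitrogen N6. N5 carries the positive formal charge and N6 the negative one. In both reactions the ring closes as N8-N6 forms, and as drawn no bond breaks. C1-C7 gains double-bond character, and N8-C1 drops to a single bond. The changed group is not on an end of the new bond: N5 stands between C7 and N6, and C1 stands between C7 and N8. Each product is a triazole with five ring atoms, three nitrogens and two carbons. The methyl group stays on N8, and the isopropoxy member's product keeps its isopropoxy group on C7.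

Each structure is the one optimised at B3LYP-D3(BJ)/def2-SVP, whatever the level of its energy; both members' barriers are counted from the reactant at its lowest located minimum; every barrier below is an electronic energy in the gas phase; a gap is called only where it is larger than 1.0 kcal/mol. At M06-2X/def2-TZVP the calculation gives 10.2 kcal/mol for the isopropoxy member and 12.2 kcal/mol for the hydrogen member, a gap of 2.0 kcal/mol with the isopropoxy member as the lower. The isopropoxy member comes to a barrier of 8.6 kcal/mol at ωB97M-V/def2-TZVP, the hydrogen member to one of 9.7 kcal/mol, a gap of 1.1 kcal/mol with the isopropoxy member as the lower. With the change of level the isopropoxy member's barrier moves by -1.6 kcal/mol and the hydrogen member's by -2.5 kcal/mol; the hydrogen member's barrier less the isopropoxy member's makes a gap of +2.0 kcal/mol before the change and of +1.1 kcal/mol after, a move of 0.9 kcal/mol. Over 31 counted pairs, made of 31 reactions of this class, a barrier's move has a median size of 2.5 kcal/mol, a gap's move one of 0.5 kcal/mol, and eight of ten gaps move by no more than 0.8 kcal/mol; the order that is called at M06-2X/def2-TZVP, in 18 pairs, stands at ωB97M-V/def2-TZVP in 14, is turned round in none and is too close to call in 4; this pair is one of those counted. If a further pair of this class is in question, what the gap is at M06-2X/def2-TZVP serves as the estimate at ωB97M-V/def2-TZVP, and eight of ten stay within 0.8 kcal/mol of that; the barriers themselves move at least twice as far: 2.5 kcal/mol in the median against 0.5 kcal/mol; what is counted is what the change of level does to a pair's gap, not the error of either level. This pair's own move of the gap, 0.9 kcal/mol, lies beyond the 0.8 kcal/mol that covers eight cases of ten; the order of the two holds, with the isopropoxy member the lower at M06-2X/def2-TZVP as at ωB97M-V/def2-TZVP.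

How often such an estimate holds was counted on some computed cases of the class; for further cases it may hold less often.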